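Which bonds change when this nitrile sulfide meets bromoacetylene, and what does each reacting atom carry?

Let us take it from the drawing: `CCOc1cccc([C:8]#[N+:2][S-:3])c1.Br[C:9]#[CH:5]>>CCOc1cccc(-[c:8]2[n:2][s:3][c:9](Br)[cH:5]2)c1`.

As drawn, from left to right, this step is a 1,3-dipolar cycloaddition of a nitrile sulfide to an alkyne.

Begin with what sits on the reacting atoms. In the nitrile sulfide, carbon C8 carries a benzene ring, and that ring has an ethoxy group meta to the point where C8 is attached. C8 is joined by a triple bond to N2, and N2 is joined to the terminal sulfur, S3. As drawn, N2 has a formal positive charge and S3 a formal negative charge. The reacting chain is therefore three atoms long: C8, N2, S3, with the aryl group at the carbon end and no substituent at the sulfur end.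

In bromoacetylene, the reacting atoms are the two carbons of the triple bond. C9 carries the bromine and C5 carries the hydrogen.

Each end of the chain takes one of these alkyne carbons. The carbon end joins the alkyne carbon that carries hydrogen: C8-C5 forms. The sulfur end joins the alkyne carbon that carries bromine: S3-C9 forms. That makes two new bonds, and the drawing shows none that breaks. Both C8-N2 and C5-C9 are drawn as triple bonds on the left and as ring bonds on the right. The formal charges on N2 and S3 are gone on the right.

The product is an isothiazole, with a new five-membered ring. In it C8 bears the ethoxyphenyl group, C5 its hydrogen, and C9 its bromine, with S3 as its neighbour.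

In this class two molecules meet at the saddle point; level, geometries and harmonic frequencies: B3LYP-D3(BJ)/def2-SVP, gas phase; both barriers count from the separated molecules.

Added here is the change in zero-point energy, the energy that a molecule's vibrations keep even at absolute zero.

The barrier goes from 8.8 kcal/mol in electronic energy to 9.2 kcal/mol with zero-point energy: by +0.4 kcal/mol.

337 reactions counted for the class: a median correction of +0.5 kcal/mol, four in five between +0.3 kcal/mol and +0.8 kcal/mol.

Among these reactions a correction of +0.5 kcal/mol brought the electronic barrier to the one with zero-point energy, within a margin of 0.3 kcal/mol, in at least four cases in five.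

8.8 kcal/mol plus 0.5 kcal/mol makes 9.3 kcal/mol; computed: 9.2 kcal/mol; the gap, 0.1 kcal/mol, lies inside the margin.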